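Let us begin with what hangs on the reacting atoms in `C[Si](C)(C)/[CH:6]=[CH:9]/[CH:1]=[CH2:5].FC(F)[CH:3]=[O:7]>>C[Si](C)(C)[C@@H:6]1[CH:9]=[CH:1][CH2:5][C@@H:3](C(F)F)[O:7]1`. A trimethylsilyl group sits on C6, at one end of the four-carbon chain, and C5 at the other end is a bare methylene. In the partner, C3 is the aldehyde carbon, it carries a difluoromethyl group, and O7 is its only other reacting neighbour.

The step drawn here, read from left to right, is a hetero-Diels-Alder reaction of a diene with a heterodienophile.

Reading the drawing, C5-C3 and C6-O7 are the two bonds that form, and they close a ring of six atoms. C3-O7 drops to a single bond, C9-C6 and C5-C1 each drop to a single bond, and C1-C9 rises to a double bond.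

How high should the climb be? From the structures one would expect the difluoromethyl group to lower the empty orbital of the carbonyl and make the aldehyde a good electrophile. The forecaster reasoned that the silyl group would raise the occupied orbital of the diene. The forecaster expected a cost for reaching the s-cis conformation, and it thought that carbonyl partners should react more slowly than all-carbon ones.

What about the overall energy? The forecaster reasoned that two pi bonds would give way to two new single bonds. It expected a downhill step, and it thought that the strong carbonyl pi bond should keep the gain below that of a carbon case. The two substituents were thought to add some cost in the product.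

Now we need a convention for the board: the level is ωB97M-V/def2-TZVP//B3LYP-D3(BJ)/def2-SVP in the gas phase, the energies are given in electronic energy and a barrier is counted from the separated molecules, unless something else is named. On that footing, our saddle point stands at a barrier of 18.2 kcal/mol above the separated molecules, in electronic energy at ωB97M-V/def2-TZVP//B3LYP-D3(BJ)/def2-SVP in the gas phase. The blind forecast of 20.0 kcal/mol for the barrier in electronic energy above the separated molecules at ωB97M-V/def2-TZVP//B3LYP-D3(BJ)/def2-SVP in the gas phase was 1.8 kcal/mol too high, which counts as a hit.

Let us change the kind of energy. Zero-point energy is the vibrational energy that a molecule keeps even in its lowest state. Including it, we write down a barrier of 20.3 kcal/mol above the separated molecules, in electronic energy with zero-point energy at ωB97M-V/def2-TZVP//B3LYP-D3(BJ)/def2-SVP in the gas phase. Enthalpy brings us to a barrier of 19.3 kcal/mol above the separated molecules, in enthalpy at ωB97M-V/def2-TZVP//B3LYP-D3(BJ)/def2-SVP in the gas phase. For free energy we have a barrier of 34.2 kcal/mol above the separated molecules, in free energy (harmonic, 1 atm) at ωB97M-V/def2-TZVP//B3LYP-D3(BJ)/def2-SVP in the gas phase. The low modes enter next, with a barrier of 34.8 kcal/mol above the separated molecules, in free energy (low modes after Grimme, 1 atm) at ωB97M-V/def2-TZVP//B3LYP-D3(BJ)/def2-SVP in the gas phase. Switching the standard state, we get a barrier of 32.3 kcal/mol above the separated molecules, in free energy (harmonic, 1 M) at ωB97M-V/def2-TZVP//B3LYP-D3(BJ)/def2-SVP in the gas phase. The last entry in this column is a barrier of 32.9 kcal/mol above the separated molecules, in free energy (low modes after Grimme, 1 M) at ωB97M-V/def2-TZVP//B3LYP-D3(BJ)/def2-SVP in the gas phase.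

Now we keep the geometries and change the level. One set of structures, the saddle point and the minima on both sides as optimised at B3LYP-D3(BJ)/def2-SVP, gives a barrier in electronic energy above the separated molecules in the gas phase of 10.3 kcal/mol at B3LYP-D3(BJ)/def2-SVP, 16.2 kcal/mol at M06-2X/6-311+G(d,p), 18.3 kcal/mol at M06-2X/def2-TZVP, 14.7 kcal/mol at ωB97X-D/def2-SVP and 18.2 kcal/mol at ωB97M-V/def2-TZVP. Taking the shifts in turn, with B3LYP-D3(BJ)/def2-SVP as the reference, M06-2X/6-311+G(d,p)//B3LYP-D3(BJ)/def2-SVP gives a barrier, counted from the separated molecules, that is 5.9 kcal/mol higher, in electronic energy in the gas phase. Staying with that functional, with B3LYP-D3(BJ)/def2-SVP as the reference, M06-2X/def2-TZVP//B3LYP-D3(BJ)/def2-SVP gives a barrier, counted from the separated molecules, that is 8.0 kcal/mol higher, in electronic energy in the gas phase. On the last line of the board, with B3LYP-D3(BJ)/def2-SVP as the reference, ωB97X-D/def2-SVP//B3LYP-D3(BJ)/def2-SVP gives a barrier, counted from the separated molecules, that is 4.4 kcal/mol higher, in electronic energy in the gas phase.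

Where does the step lead? The path has a reaction energy of -27.2 kcal/mol between the minima at the two ends of the path, in electronic energy at ωB97M-V/def2-TZVP//B3LYP-D3(BJ)/def2-SVP in the gas phase. The geometry's own level has a reaction energy of -25.8 kcal/mol between the minima at the two ends of the path, in electronic energy at B3LYP-D3(BJ)/def2-SVP in the gas phase. The calculation also has a reaction energy of -30.7 kcal/mol between the separate, relaxed molecules of the two sides, in electronic energy at ωB97M-V/def2-TZVP//B3LYP-D3(BJ)/def2-SVP in the gas phase. The blind forecast of -21.0 kcal/mol for the reaction energy in electronic energy between the separate, relaxed molecules of the two sides at ωB97M-V/def2-TZVP//B3LYP-D3(BJ)/def2-SVP in the gas phase was 9.7 kcal/mol too high.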